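The forecaster reasoned at first sight that the substituents on the two molecules would work against an easy reaction. The reaction as drawn is `CC[C:8](C(=O)OC)=[N+:3]=[N-:2].CC(=O)[C:5]#[CH:4]>>CC[C@@:8]1(C(=O)OC)[N:3]=[N:2][CH:4]=[C:5]1C(C)=O`. As drawn, from left to right, this step is a 1,3-dipolar cycloaddition of a diazo compound to an alkyne. Partner A is `CC[C:8](=[N+:3]=[N-:2])C(=O)OC`, which bears N2, N3 and C8, and partner B is `[CH:4]#[C:5]C(C)=O`, which bears C4 and C5. In partner A, C8 carries an ethyl group and a methyl ester group and stands at one end of the chain of C8, N3 and N2, with the formal positive charge on N3 and the formal negative charge on N2. In partner B, C4 is the terminal alkyne carbon with its hydrogen, and C5 is the internal alkyne carbon bearing the acetyl group. Two bonds form, C8-C5 and N2-C4. C8-N3 drops to a single bond, and C5-C4 is drawn triple on the left and double on the right. The ring of the product holds five atoms: C8, N3, N2, C4 and C5. In that ring C8 is a quaternary carbon carrying the ethyl and ester groups, and the acetyl group stays on C5.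

The forecaster argued that the ester group on C8 would drain electron density from the diazo unit and make it a weaker nucleophile. It reasoned that the ethyl group added to this handicap, since C8 would have to approach a carbon that itself bore the acetyl group. The forecaster thought that the acetyl group made the alkyne electron-poor. The best pairing would then join the nucleophilic diazo carbon to the terminal carbon C4. The forecaster judged that joining C8 to the internal carbon C5 meant a poorer electronic match and a harder approach. Both effects were expected to push the barrier upward. The forecaster argued that the electronic bias toward the carbon-carbon bond was weakened here and that C8 was hard to approach. The forecaster pictured the two forming bonds as contacts of comparable length, with C8-C5 slightly longer than N2-C4. The forecaster assumed that this alkyne addition would pass through a transition state roughly midway along the path. It concluded that the transition state would be central.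

The calculation now takes up the same questions, beginning with the path itself. The path has a single stage. Energies enter next. The setting, unless another is named: electronic energy, ωB97M-V/def2-TZVP//B3LYP-D3(BJ)/def2-SVP, the gas phase, with a barrier measured from the complex of the two partners. How high is the climb from the complex to the saddle point? The calculation gives a 19.4 kcal/mol barrier at ωB97M-V/def2-TZVP//B3LYP-D3(BJ)/def2-SVP in the gas phase, in electronic energy, above the complex of the two partners. The blind forecast of 21.0 kcal/mol for the barrier in electronic energy above the complex of the two partners at ωB97M-V/def2-TZVP//B3LYP-D3(BJ)/def2-SVP in the gas phase came out 1.6 kcal/mol too high, which counts as a hit. Across the whole path, the closure of the ring comes with a reaction energy of -45.0 kcal/mol at ωB97M-V/def2-TZVP//B3LYP-D3(BJ)/def2-SVP in the gas phase, in electronic energy, between the minima at the two ends of the path.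

The geometry of the saddle point answers the question of the two contacts. The optimised structure has C8-C5 measuring 2.32 Å at the transition state. The forecast of 2.35 Å for C8-C5 came out 0.03 Å too long, which counts as a hit. The finished ring then has C8-C5 measuring 1.50 Å at the product end of the path. The other new contact appears in the optimised structure as N2-C4 measuring 2.10 Å at the transition state. The forecast of 2.25 Å for N2-C4 came out 0.15 Å too long, which counts as a hit. In the finished ring the calculation has N2-C4 measuring 1.42 Å at the product end of the path.

Lengths alone leave open how much bonding these contacts carry. The charges are IAO charges and the bond orders are of Wiberg's kind, in the IAO basis, at B3LYP-D3(BJ)/def2-SVP. The new bonds carry a bond order of 0.25 for C8-C5 at the transition state and a bond order of 0.36 for N2-C4. The bonds inherited from the two partners carry a bond order of 1.26 for C8-N3, a bond order of 2.46 for C5-C4 and a bond order of 2.26 for N3-N2.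

The frontier orbitals of the separate partners come next, with the HOMO of partner A at -6.4 eV at B3LYP-D3(BJ)/def2-SVP facing the LUMO of partner B at -1.8 eV at B3LYP-D3(BJ)/def2-SVP. The gap from the HOMO of partner A to the LUMO of partner B at B3LYP-D3(BJ)/def2-SVP, 4.6 eV, is smaller than the gap from the HOMO of partner B to the LUMO of partner A at B3LYP-D3(BJ)/def2-SVP, 5.6 eV. Charge moves between the partners on the way to the saddle point: partner A has given up 0.13 e of charge at the transition state, and partner B has taken up 0.13 e of charge at the transition state. The atom C8 carries a charge of -0.11 e on C8 at the reactant end of the path and then a charge of 0.00 e on C8 at the transition state.

How far along the way to the product do the new bonds stand? C8-C5 has covered 26% of the way to its product bond order, and N2-C4 has covered 32% of the way to its product bond order. The two forming bonds have made 29% of their change in bond order on average. The blind forecast that the transition state would be central does not hold: the transition state is early.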